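What could the forecaster see, and what was hidden from it? It saw the two drawn structures, `C[c:9]1[n:7][c:1](C)[nH][cH:2]1` and `C[C:9]1=[N:7][C:1]2(C)N[CH:2]12`, the list of bonds that change, and the method to be used. It saw no energy, no length and no bond order from the calculation.

The drawings themselves say this. A five-membered ring with two nitrogen atoms carries a methyl group on C1 and another on C9. Across that ring a new bond C1-C2 forms. The product then has a three-membered ring, made of C1, C2 and the nitrogen that bears hydrogen, fused to a four-membered ring made of C1, C2, C9 and N7. No bond is broken outright.

What did the forecaster make of that? The forecaster reasoned that the delocalized electrons of the ring would have to be gathered into one localized double bond and the new single bond. It thought that the two small fused rings would be costly to build as well. The forecaster concluded that both costs should fall on the forward direction, so the product was expected to lie high above the reactant. A transition state of such a step should look like the product, the forecaster argued, and the ring atoms C1 and C2 should already stand close to bonding distance there. The forecaster judged that the methyl groups would change the barrier only slightly. The barrier itself was expected to be very high.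

The first thing to know is how close the two carbons stand at the saddle point. The calculation gives a C1-C2 distance of 1.84 Å at the transition state, to be set beside a C1-C2 distance of 1.47 Å at the product end of the path. On this distance: the blind forecast of 1.95 Å for C1-C2 at the transition state was 0.11 Å too long, which counts as a hit.

A distance alone says nothing about how much bond there is. A definition is needed here: by bond order is meant the Wiberg bond order in the IAO basis, by charge the IAO charge, at B3LYP-D3(BJ)/def2-SVP. The calculation finds a bond order of 0.37 for C1-C2 at the transition state, and C1-C2 has covered 31% of the way to its product bond order. What of the other ring bonds? The calculation gives a bond order of 1.28 for C9-C2, a bond order of 1.37 for C9-N7 and a bond order of 1.09 for C1-N7. As to the course of the reaction, the path has a single stage, and the saddle point has a single imaginary frequency of 759i cm-1. On the place of the saddle point along the path: the blind forecast that the transition state would be late does not hold: the saddle point is early.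

How high does all this lie? A convention must be fixed for the energies: the level is ωB97M-V/def2-TZVP//B3LYP-D3(BJ)/def2-SVP in the gas phase and the energies are given in electronic energy, unless something else is named; a barrier is counted from the minimum at the reactant end of the path. For the two ends of the path the calculation gives a reaction energy in electronic energy between the minima at the two ends of the path at ωB97M-V/def2-TZVP//B3LYP-D3(BJ)/def2-SVP in the gas phase that comes to 72.5 kcal/mol. For the climb to the saddle point it gives a barrier in electronic energy above the minimum at the reactant end of the path at ωB97M-V/def2-TZVP//B3LYP-D3(BJ)/def2-SVP in the gas phase that comes to 96.8 kcal/mol. On the barrier: the blind forecast of 78.0 kcal/mol for the barrier in electronic energy above the minimum at the reactant end of the path at ωB97M-V/def2-TZVP//B3LYP-D3(BJ)/def2-SVP in the gas phase was 18.8 kcal/mol too low.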